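In `C[Si](C)(C)C[C@H:4]([CH:5]=[CH2:1])[O:3][C:2]#[N:7]>>C[Si](C)(C)C/[CH:4]=[CH:5]\[CH2:1][N:7]=[C:2]=[O:3]` one bond has to be made, N7-C1, and one has to be broken, O3-C4. Nothing enters and nothing leaves: reactant and product are isomers, and neither side bears a formal charge.

Read the reactant from one end. C1 is the terminal methylene of a vinyl group, joined by its double bond to C5. C5 is bonded to C4, a stereocentre, which also carries a hydrogen, O3 and a methylene bearing the trimethylsilyl group. O3 is bonded to C2, and C2 is tied to N7 by a triple bond. That oxygen, carbon and nitrogen make up a cyanate, attached through oxygen. The two atoms that have to meet, C1 and N7, are the two ends of this chain of six atoms.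

Four other bonds of the chain have to change in the same step. On the carbon side, C5-C1 drops to a single bond and C4-C5 rises to a double bond, so the alkene has moved one carbon along. On the heteroatom side, C2-O3 rises to a double bond and N7-C2 drops to a double bond, so the cyanate has become an isocyanate, bound through N7 to C1. At the saddle point the reacting atoms form a ring of six atoms: C1, C5, C4, O3, C2 and N7.

C4 gives up its oxygen and stops being a stereocentre: in the product it is an alkene carbon with one hydrogen, and the methylene with the silicon is now bonded to a carbon of a double bond. The product is drawn with that methylene and C1 on the same side of the C4-C5 double bond. The silicon keeps its four carbons on both sides of the arrow.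

How high a barrier stands between these two structures?

Each number in a solvent rests on single points at the gas-phase geometries, in electronic energy at B3LYP-D3(BJ)/def2-SVP, and is set against the gas phase; the barrier is counted from the minimum at the reactant end of the path; up to 0.5 kcal/mol counts as about the same. For this rearrangement the calculation gives a barrier of 10.9 kcal/mol in the gas phase. In the conductor-like model acetonitrile lowers the barrier by 3.1 kcal/mol and toluene lowers it by 1.6 kcal/mol. In SMD acetonitrile lowers the barrier by 3.5 kcal/mol and toluene lowers it by 1.9 kcal/mol. The conductor-like model and SMD lie within 0.5 kcal/mol of each other in the barrier, for each solvent. Charges are IAO charges. The labelled atoms are the three allyl carbons C1, C5 and C4, the oxygen O3, the cyanate carbon C2 and the nitrogen N7, and at them N7-C1 forms, O3-C4 breaks, C2-O3 and C4-C5 rise to double bonds, C5-C1 drops to a single bond and N7-C2 drops to a double bond. Signs aside, the labelled atoms bear 0.13 e more charge at the transition state than at the reactant end of the path. In every 100 steps computed alike whose labelled atoms bear over 0.10 e more charge, signs aside, at the transition state, acetonitrile in the conductor-like model lowers the barrier in 64, raises it in 15 and leaves it about the same in 21: this step belongs to the 64 with the lower barrier; in SMD acetonitrile lowers this step's barrier.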